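The question is how high the barrier of this step stands, and what the quoted number depends on. The step is drawn as `c1(cccc(N2[C@@H](C[N:8]([C@H](C2)C)CCCc2ccccc2)C)c1)O.[Br:7][CH2:9]C=C>>C=C[CH2:9][N@@+:8]1(CCCc2ccccc2)C[C@@H](C)N(c2cccc(O)c2)C[C@@H]1C.[Br-:7]`. In the substrate, N8 carries three carbon groups: a ring methylene, a ring carbon bearing a methyl group, and a three-carbon chain that ends in a phenyl ring. The ring of the substrate has six members, two of them nitrogen. The second ring nitrogen bears a phenyl ring with a hydroxyl group. In the allyl bromide, C9 carries Br7, two hydrogens and a vinyl group. Between the two sides, N8-C9 forms and C9-Br7 breaks; in the product N8 has a formal positive charge and Br7 stands as bromide. In kind, the step is an SN2 attack on an alkyl halide by a tertiary amine.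

How high is the saddle point of this step? Which kind of energy does a quoted barrier belong to, and from where is it counted? For the numbers below, the measure is gas-phase electronic energy, from the separated molecules, if nothing else is said. The origin of the energies and coordinates is OrbMol v2 (a neural network potential). The step has a barrier that comes to 19.1 kcal/mol in electronic energy above the separated molecules. The path began from a single starting conformer.

The next kind of energy is free energy, with low modes treated after Grimme. In that treatment each vibration's entropy lies between that of a harmonic oscillator and that of a free rotor, closer to the rotor the softer the vibration, while zero-point energy and enthalpy stay harmonic. The step now shows a barrier that comes to 33.7 kcal/mol in free energy (Grimme's treatment of low modes, 1 atm and 298 K) above the separated molecules. Put as a shift, on the scale of free energy, the barrier from the separated molecules lies 14.6 kcal/mol above its value in electronic energy.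

From where is the barrier counted? The calculation holds a second count as well, from the pair that the two partners form. The electronic barrier is 4.7 kcal/mol higher from the complex of the two partners than from the separate molecules. The step then stands at a barrier that comes to 23.8 kcal/mol in electronic energy above the two partners' complex. Its counterpart for the other kind of energy is a barrier that comes to 26.2 kcal/mol in free energy above the two partners' complex. The potential aims to copy ωB97M-V with def2-TZVPD.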